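`Br[C:5]([CH:1]=[CH2:6])=[CH2:3].CC1(C)CC(C)(C)[C:8]1=[S:7]>>CC1(C)CC(C)(C)[C:8]12[CH2:6][CH:1]=[C:5](Br)[CH2:3][S:7]2`

`F[C:5]([CH:1]=[CH2:6])=[CH2:3].CC1(C)CC(C)(C)[C:8]1=[S:7]>>CC1(C)CC(C)(C)[C:8]12[CH2:6][CH:1]=[C:5](F)[CH2:3][S:7]2`

As drawn, from left to right, either reaction is a hetero-Diels-Alder reaction of a diene with a thiocarbonyl compound.

One swap separates the two drawings: the bromo member has a bromine atom on C5, the fluoro member a fluorine atom there, and every other atom is drawn alike. Each diene is a chain of four carbons, C6, C1, C5, C3, with a double bond at either end, C6-C1 and C5-C3. The halogen sits on C5, an inner carbon of that chain. The partner, the same in both reactions, is a four-membered carbon ring with two methyl groups on each of the two ring carbons flanking C8, and C8 carries the sulfur S7 as a double bond. In both reactions, two new bonds form: C6-C8 and C3-S7. C8-S7, C6-C1 and C5-C3 each drop to a single bond, and C1-C5 rises to a double bond. Note for later: C5 is in neither new bond; it is directly next to C3, and two bonds away from C6. Each product is a spiro compound: a six-membered ring holding one sulfur atom and one carbon-carbon double bond shares a single carbon with the four-membered ring. The shared atom is C8, and the halogen stays on C5.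

No structure is optimised anew for either level: the geometries are those of B3LYP-D3(BJ)/def2-SVP; every barrier below is an electronic energy in the gas phase; gaps of 1.0 kcal/mol or less are left uncalled; both members' barriers are counted from the separated molecules.

The bromo member's barrier stands at 19.1 kcal/mol and the fluoro member's at 20.7 kcal/mol at M06-2X/def2-TZVP; the gap is 1.6 kcal/mol, and the lower barrier is the bromo member's.

At ωB97M-V/def2-TZVP the calculation gives 19.7 kcal/mol for the bromo member and 21.6 kcal/mol for the fluoro member: the bromo member has the lower barrier, by 1.9 kcal/mol.

With the change of level the bromo member's barrier moves by +0.6 kcal/mol and the fluoro member's by +0.9 kcal/mol; the gap between the two, counted as the fluoro member's barrier less the bromo member's, changes from +1.6 kcal/mol to +1.9 kcal/mol, by 0.3 kcal/mol.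

Taking the counted pairs of the class together, 99 pairs of 135 reactions, 0.7 kcal/mol is the median size of a barrier's move and 0.2 kcal/mol that of a gap's; eight of ten gaps move by 0.3 kcal/mol or less; taken over the 68 pairs whose gap is called at M06-2X/def2-TZVP: the same order at ωB97M-V/def2-TZVP in 63, the other order in none, too close to call in 5; the class's count takes in this pair too.

If a further pair of this class is in question, what the gap is at M06-2X/def2-TZVP serves as the estimate at ωB97M-V/def2-TZVP, and eight of ten stay within 0.3 kcal/mol of that; a barrier by itself moves by 0.7 kcal/mol in the median, at least twice as far as a gap (0.2 kcal/mol); none of these numbers says how accurate either level is.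

The gap of this pair moves by 0.3 kcal/mol, which lies within the 0.3 kcal/mol that covers eight cases of ten; the order of the two holds, with the bromo member the lower at M06-2X/def2-TZVP as at ωB97M-V/def2-TZVP.

How often such an estimate holds was counted on some computed cases of the class; for further cases it may hold less often.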